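`O=[N+]([O-])/[CH:7]=[CH:4]/[CH:8]=[CH2:6].NC(=O)[CH:2]=[CH2:5]`

Forecast first, numbers after. Seeing a nitro group on one molecule and an amide group on the other, the forecaster thought at once of two partners that both drain electron density. It reasoned that the frontier orbitals would be poorly matched in either direction. That mismatch should push the barrier above what an unsubstituted pair would need, and the forecaster expected no rescue from the way the amide group is placed in the endo arrangement.

For the geometry the forecaster argued from the substitution at each end. Each new bond would join one carbon that carries a group to one that carries none. The forecaster pictured C2 as the more encumbered and more stabilised radical-like centre, so it expected C6-C2 to be the longer of the two partial bonds and C7-C5 the more compact one. The forecaster thought that neither partner would be polarised enough to make the gap between the two lengths wide. With such a barrier and such partial bonds, the saddle point should sit midway between the two sides.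

Now the structures, for my own bookkeeping. The labelled reaction is `O=[N+]([O-])/[CH:7]=[CH:4]/[CH:8]=[CH2:6].NC(=O)[CH:2]=[CH2:5]>>NC(=O)[C@H:2]1[CH2:6][CH:8]=[CH:4][C@@H:7]([N+](=O)[O-])[CH2:5]1`. Naming: partner A is `[CH2:6]=[CH:8]/[CH:4]=[CH:7]/[N+](=O)[O-]`, which bears C4, C6, C7 and C8, and partner B is `[CH2:5]=[CH:2]C(N)=O`, which bears C2 and C5. As drawn, C7 carries the nitro group and C6 is the methylene end of the same four-carbon chain; C2 carries the amide group and C5 is its methylene neighbour. C6-C2 forms and C7-C5 forms, which closes a six-membered carbocycle in `NC(=O)[C@H:2]1[CH2:6][CH:8]=[CH:4][C@@H:7]([N+](=O)[O-])[CH2:5]1`. Inside the chain, C6-C8 drops to a single bond, C4-C7 drops to a single bond, and C8-C4 rises to a double bond. C2-C5 drops to a single bond as well. The reacting atoms make a ring of six at the saddle point, endo, with the chain s-cis, and the path runs in one stage.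

Lengths come next. The optimised saddle point has a C6-C2 distance of 2.33 Å at the transition state. On this bond, the forecast of 2.32 Å for C6-C2 is 0.01 Å shorter than the calculated value and counts as a hit. Its companion shows a C7-C5 distance of 2.18 Å. The forecast of 2.14 Å for C7-C5 is 0.04 Å shorter than the calculated value and counts as a hit. For reference, the ring ends up with a C6-C2 distance of 1.56 Å at the product end of the path and a C7-C5 distance of 1.54 Å. The mode that carries the system over the top has a single imaginary frequency of 464i cm-1, and of the stretching of the two forming bonds in the imaginary mode, C6-C2 makes up 49%.

How high is the climb? The convention for everything below: the level is ωB97M-V/def2-TZVP//B3LYP-D3(BJ)/def2-SVP in the gas phase and the energies are given in electronic energy, unless something else is named; a barrier is counted from the separated molecules. A split of the climb into its parts is available at the geometry level: the 19.2 kcal/mol of electronic energy to distort partner A, the 8.0 kcal/mol of electronic energy to distort partner B and the electronic interaction energy of -17.5 kcal/mol between them add up to the barrier of 9.7 kcal/mol in electronic energy above the separated molecules at B3LYP-D3(BJ)/def2-SVP in the gas phase. Solvent models were tried on that same number; for acetonitrile, going from the gas phase to the SMD (solvation model based on density) continuum model of acetonitrile at B3LYP-D3(BJ)/def2-SVP, in electronic energy, moves the barrier, counted from the separated molecules, by 0.6 kcal/mol, which counts as about the same. Note to self on the spread between functionals: with the saddle point and the minima on both sides kept as optimised at B3LYP-D3(BJ)/def2-SVP, the barrier in electronic energy above the separated molecules in the gas phase comes to 9.7 kcal/mol at B3LYP-D3(BJ)/def2-SVP, 8.0 kcal/mol at PBE0-D3(BJ)/def2-SVP, 16.5 kcal/mol at ωB97X-D/6-311+G(d,p), 13.8 kcal/mol at ωB97X-D/def2-SVP and 16.4 kcal/mol at ωB97M-V/def2-TZVP. As for the height of the climb, the blind forecast of 25.0 kcal/mol for the barrier in electronic energy above the separated molecules at ωB97M-V/def2-TZVP//B3LYP-D3(BJ)/def2-SVP in the gas phase lies 8.6 kcal/mol over the calculated value. The other side of the profile is a reaction energy of -46.4 kcal/mol in electronic energy between the separate, relaxed molecules of the two sides at ωB97M-V/def2-TZVP//B3LYP-D3(BJ)/def2-SVP in the gas phase.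

Last question: where along the way does the saddle point lie? One definition is needed here: bond orders are Wiberg bond orders in the IAO basis and charges are IAO charges, at B3LYP-D3(BJ)/def2-SVP. The new bonds carry a bond order of 0.31 for C6-C2 at the transition state and a bond order of 0.37 for C7-C5. Among the bonds already present I note a bond order of 1.38 for C8-C4 and a bond order of 1.50 for C2-C5. Converted into progress, the two forming bonds have made 35% of their change in bond order on average. Regarding position, the blind forecast that the transition state would be central does not hold: this is an early transition state.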